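`[H]/N=[C:9](/C)[O:2]/[CH:6]=[CH:7]\C`

I begin with the bonds. In step 1 C7-C9 forms and C9-O2 breaks. The molecule in front of me is `[H]/[N:1]=[C:9](/C)[O:2]/[CH:6]=[CH:7]\C`. I read it from the nitrogen on. N1 is an imine nitrogen. It carries one hydrogen and is double-bonded to C9. C9 bears a methyl group and the oxygen O2. O2 is bonded on to C6, an alkene carbon. C6 is double-bonded to C7, and C7 bears a methyl group of its own.

What does that swap leave behind? C9 gives up its oxygen and takes a carbon in exchange. Two neighbouring bonds have to adjust, and I stay in this step for them. C7-C6 drops to a single bond. C6-O2 rises to a double bond. That makes an aldehyde out of the oxygen side. The product is `[H]/[N:1]=[C:9](/C)[C@H:7](C)[CH:6]=[O:2]`. I check it atom by atom. C9 keeps its nitrogen and its methyl group. C7 has four partners in this drawing: C9, C6, its methyl group and a hydrogen. It is a stereocentre as drawn. C6 is a formyl carbon, with O2 double-bonded to it. Nothing is added and nothing leaves: one molecule on each side. No ring in either drawing.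

What about the saddle point? The reacting atoms C9, O2, C6 and C7 form a ring of four atoms there. How long are the two changing contacts? The optimised geometry shows 2.13 Å for C9-O2 and 2.58 Å for C7-C9 at the saddle point of step 1. I also want bond orders, and I fix their meaning: charges are IAO charges and bond orders are Wiberg bond orders in the IAO basis, at B3LYP-D3(BJ)/def2-SVP on the data set's geometries. On these terms I find a bond order of 0.20 for C9-O2 at the saddle point of step 1 and a bond order of 0.15 for C7-C9. The two flanking bonds come with a bond order of 1.42 for C7-C6 and a bond order of 1.24 for C6-O2.

How high does this saddle point stand? I need the conventions in place.

All energies here are electronic energies, without zero-point or thermal corrections, at B3LYP-D3/TZVP in the gas phase; a barrier counts from the molecule before its step, optimised on its own. From the RGD1 data set come the energies, at B3LYP-D3/TZVP; from us the bond orders and charges, at B3LYP-D3(BJ)/def2-SVP on its geometries; the set tied each saddle point to its reaction by a trained classifier and reports no path followed from any of them at a DFT level. The data set lists step 1 in the opposite direction: there the side told here as the reactant is listed as the product, and the barrier told here is counted from the data set's own energies of the saddle point and of that side.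

The calculation gives a barrier of 62.8 kcal/mol for step 1. Beside it stands a reaction energy of -6.4 kcal/mol for step 1. I commit to that. A word on my labels comes next.

The labels are carried from one step into the next, so that an atom has one label throughout. Where a molecule has several like atoms, which of them gets the label is our convention, no finding.

I turn to the second step. In step 2 C9-C6 and C7-N1 form and C7-C6 breaks. The reactant is `[H]/[N:1]=[C:9](/C)[C@H:7](C)[CH:6]=[O:2]`, and I ask what is near what. N1 and C7 are both bonded to C9. C6 and C9 are both bonded to C7. The formyl group changes hands between two neighbouring carbons. The nitrogen takes hold of the carbon that the formyl group gives up. One bond has to adjust as drawn. C9-N1 drops to a single bond.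

The product is `C[C@H:7]1[NH:1][C@@:9]1(C)[CH:6]=[O:2]`. A ring of three members is drawn: N1, C7 and C9. N1 keeps a hydrogen and is an amine nitrogen in this drawing. C9 bears a methyl group and the formyl group, and it has no hydrogen. C7 bears a methyl group and a hydrogen. Both ring carbons are stereocentres as drawn. The aldehyde oxygen is double-bonded to C6 on both sides of this step.

At the saddle point the reacting atoms C9, C6, C7 and N1 form a ring of four atoms. Where does the formyl carbon sit between its two carbons, and where is the nitrogen? The optimised geometry has 1.58 Å for C9-C6 and 2.09 Å for C7-N1 and 1.58 Å for C7-C6 at the saddle point of step 2. For the formyl carbon I find a bond order of 0.79 for C9-C6 and a bond order of 0.81 for C7-C6. The nitrogen comes with a bond order of 0.42 for C7-N1 and a bond order of 1.43 for C9-N1.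

How high is this one? The second step comes with a barrier of 92.2 kcal/mol for step 2. Next to it I note a reaction energy of 17.3 kcal/mol for step 2. For the other direction there is a reverse barrier of 74.9 kcal/mol for step 2. Committed.

What does the profile look like when I lay the two steps end to end?

Each step is an entry of its own in the data set; we have joined them: one entry's product is the next entry's reactant, and its energies in the two entries agree within 0.05 kcal/mol. Whether a molecule would take this road, the numbers do not say.

I take the middle molecule as my lookout: from the product of step 1 the way back is lower than the way on: 69.2 kcal/mol back over step 1's saddle point, 92.2 kcal/mol on over step 2's. Then the bookkeeping for the saddle point of the second step: the saddle point of step 2 lies 85.8 kcal/mol above the starting molecule: the product of step 1 lies 6.4 kcal/mol below the starting molecule, and step 2's barrier of 92.2 kcal/mol comes on top of that. On the two steps side by side: the largest barrier, 92.2 kcal/mol, is step 2's, and no rise to a later saddle point is larger: judged by electronic energy, step 2 is the slowest step of this chain. On the top of the profile: the highest point of this chain is the saddle point of step 2, 85.8 kcal/mol above the starting molecule. And the close of this road: the end of this chain lies 10.9 kcal/mol above the starting molecule.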